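How much does the barrier of this step differ from one level of theory to the next?

Begin with the ring of atoms in which the bonds change, and look for those atoms in the reaction as drawn: `COC(=O)C[C:6]1([O:8][C:9](SC)=[S:5])CC[CH2:7]1>>COC(=O)C[C:6]1=[CH:7]CC1.CS[C:9](=[O:8])[SH:5]`. On the left, C6 belongs to a four-membered carbon ring and carries the ester side chain and O8. O8 is joined to C9, which bears a sulfur with a methyl group and the doubly bonded S5. C7, a ring neighbour of C6, bears H7. At the saddle point the reacting atoms form a ring of six: C6, O8, C9, S5, H7 and C7.

Now read across the arrow. H7-S5 forms, H7-C7 breaks and C6-O8 breaks. C7-C6 rises to a double bond, and the four-membered ring of the product carries it. O8-C9 rises to a double bond, and C9-S5 drops to a single bond.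

The step drawn here, read from left to right, is a Chugaev elimination.

Two questions are open. How high is the barrier to this reorganisation, and what is the reaction energy? And how far does each number depend on the level?

The saddle point and the minima on both sides were optimised at B3LYP-D3(BJ)/def2-SVP, and each further level in this answer is a single point on those geometries. Here the level is B3LYP-D3(BJ)/def2-SVP in the gas phase, energies are told in electronic energy and a barrier is measured from the reactant at its lowest located minimum, save where something else is named. For this step the calculation gives a barrier of 29.4 kcal/mol in electronic energy above the reactant at its lowest located minimum at B3LYP-D3(BJ)/def2-SVP in the gas phase. Between its two sides stands a 20.8 kcal/mol reaction energy in electronic energy between the separate, relaxed molecules of the two sides at B3LYP-D3(BJ)/def2-SVP in the gas phase.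

Two of the other levels keep the functional of the optimisation and use another basis set. The first of them assigns the step a barrier of 30.7 kcal/mol in electronic energy above the reactant at its lowest located minimum at B3LYP-D3(BJ)/6-31G(d)//B3LYP-D3(BJ)/def2-SVP in the gas phase. Across the step, the single points arrive at a 23.5 kcal/mol reaction energy in electronic energy between the separate, relaxed molecules of the two sides at B3LYP-D3(BJ)/6-31G(d)//B3LYP-D3(BJ)/def2-SVP in the gas phase. Going from B3LYP-D3(BJ)/def2-SVP to B3LYP-D3(BJ)/6-31G(d)//B3LYP-D3(BJ)/def2-SVP, in electronic energy in the gas phase, raises the barrier, counted from the reactant at its lowest located minimum, by 1.3 kcal/mol.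

The second of them places the saddle point at a barrier of 29.4 kcal/mol in electronic energy above the reactant at its lowest located minimum at B3LYP-D3(BJ)/def2-TZVP//B3LYP-D3(BJ)/def2-SVP in the gas phase. The two sides of the step stand at a 14.4 kcal/mol reaction energy in electronic energy between the separate, relaxed molecules of the two sides at B3LYP-D3(BJ)/def2-TZVP//B3LYP-D3(BJ)/def2-SVP in the gas phase. Going from B3LYP-D3(BJ)/def2-SVP to B3LYP-D3(BJ)/def2-TZVP//B3LYP-D3(BJ)/def2-SVP, in electronic energy in the gas phase, moves the barrier, counted from the reactant at its lowest located minimum, by 0.0 kcal/mol: the two values count as about the same.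

Two levels remain, and each brings another functional. The first of this pair assigns the step a barrier of 33.2 kcal/mol in electronic energy above the reactant at its lowest located minimum at PBE0-D3(BJ)/def2-TZVP//B3LYP-D3(BJ)/def2-SVP in the gas phase. For the two sides there is an 18.2 kcal/mol reaction energy in electronic energy between the separate, relaxed molecules of the two sides at PBE0-D3(BJ)/def2-TZVP//B3LYP-D3(BJ)/def2-SVP in the gas phase. Going from B3LYP-D3(BJ)/def2-SVP to PBE0-D3(BJ)/def2-TZVP//B3LYP-D3(BJ)/def2-SVP, in electronic energy in the gas phase, raises the barrier, counted from the reactant at its lowest located minimum, by 3.8 kcal/mol.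

With the last one the saddle point stands at a barrier of 36.4 kcal/mol in electronic energy above the reactant at its lowest located minimum at ωB97X-D/def2-SVP//B3LYP-D3(BJ)/def2-SVP in the gas phase. Across the step this level's single points arrive at a 21.5 kcal/mol reaction energy in electronic energy between the separate, relaxed molecules of the two sides at ωB97X-D/def2-SVP//B3LYP-D3(BJ)/def2-SVP in the gas phase. Going from B3LYP-D3(BJ)/def2-SVP to ωB97X-D/def2-SVP//B3LYP-D3(BJ)/def2-SVP, in electronic energy in the gas phase, raises the barrier, counted from the reactant at its lowest located minimum, by 7.0 kcal/mol.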